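This case begins with what a forecaster could see: the drawn reaction, the bonds that change, the level, the medium and the question asked. It could see no energy, no length, no bond order and no charge from the calculation. The reaction as drawn is `C[C:3]1=[CH:4][C@H:2]2[C:9](=O)[O:5][C@@H:10]1[C:6](C1CC1)=[CH:8]2>>C[c:3]1[cH:4][cH:2][cH:8][c:6](C2CC2)[cH:10]1.O=[C:9]=[O:5]`. The step drawn here, read from left to right, is a retro-Diels-Alder loss of carbon dioxide from the bicyclic adduct of a 2-pyrone and an alkyne.

Read from the left, the reactant is a six-membered carbon ring spanned by a bridge of one carbonyl group and one oxygen atom. C2 holds the carbonyl carbon C9, and C10 holds O5. Double bonds are drawn between C3 and C4 and between C6 and C8. A methyl group stands on C3 and a cyclopropyl group on C6. Two bonds break, C2-C9 and C10-O5, and the bridge leaves as carbon dioxide. What remains is a benzene ring bearing the methyl and cyclopropyl groups.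

The forecaster reasoned that a benzene ring and a very stable small molecule would both arise, and that this would make the step strongly exothermic. The forecaster thought the two bridgehead bonds already weak. The forecaster judged the cyclic six-electron reorganisation to be thermally allowed. The forecaster concluded that these features should keep the barrier from climbing high. The forecaster expected both breaking bonds to be stretched well beyond their equilibrium values at the transition state. The forecaster reasoned that the stabilisation of the new ring would come only once the bridge had largely detached. The forecaster judged that the exothermicity would pull the saddle point towards the reactant and that the bond lengthening would pull it towards the product. The forecaster concluded that these two pulls would balance and that the transition state would be central.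

The calculation can now be taken one item at a time, beginning with the height of the climb. A convention comes ahead of any energy: unless something else is named, an energy here is an electronic energy at ωB97M-V/def2-TZVP on geometries from B3LYP-D3(BJ)/def2-SVP in the gas phase, and a barrier is counted from the minimum at the reactant end of the path. For this step the calculation gives a barrier of 21.0 kcal/mol in electronic energy above the minimum at the reactant end of the path at ωB97M-V/def2-TZVP//B3LYP-D3(BJ)/def2-SVP in the gas phase. The blind forecast of 27.0 kcal/mol for the barrier in electronic energy above the minimum at the reactant end of the path at ωB97M-V/def2-TZVP//B3LYP-D3(BJ)/def2-SVP in the gas phase came out 6.0 kcal/mol too high. The saddle point itself has a single imaginary frequency of 578i cm-1. The path has a single stage. The step as a whole comes with a -44.7 kcal/mol reaction energy in electronic energy between the minima at the two ends of the path at ωB97M-V/def2-TZVP//B3LYP-D3(BJ)/def2-SVP in the gas phase.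

The geometry is the next question, and a second convention belongs to it: by bond order is meant the Wiberg bond order in the IAO basis, by charge the IAO charge, at B3LYP-D3(BJ)/def2-SVP. The carbon-carbon bond of the bridge goes from a C2-C9 distance of 1.55 Å at the reactant end of the path to a C2-C9 distance of 1.74 Å at the transition state. The forecast of 2.10 Å for C2-C9 came out 0.36 Å too long. The carbon-oxygen bond of the bridge goes from a C10-O5 distance of 1.46 Å at the reactant end of the path to a C10-O5 distance of 1.94 Å at the transition state. The forecast of 2.25 Å for C10-O5 came out 0.31 Å too long. The motion across the saddle point can be apportioned between these two bonds: C2-C9 makes up 45% of the stretching of the two breaking bonds in the imaginary mode, and C10-O5 makes up 55% of the stretching of the two breaking bonds in the imaginary mode.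

The atoms of the bridge can be followed from one end of this stretch to the other. The oxygen atom goes with a charge of -0.34 e on O5 at the reactant end of the path and a charge of -0.41 e on O5 at the transition state. The ring carbon it departs from goes with a charge of 0.07 e on C10 at the reactant end of the path and a charge of 0.05 e on C10 at the transition state. On the carbon-carbon side, the ring atom has a charge of -0.18 e on C2 at the reactant end of the path and a charge of -0.17 e on C2 at the transition state. The carbonyl carbon has a charge of 0.52 e on C9 at the reactant end of the path and a charge of 0.52 e on C9 at the transition state.

The optimised saddle point can also be described bond by bond. In the carbon ring, the bonds flanking C2 appear as C2-C4 with a bond order of 1.10 and C2-C8 with a bond order of 1.10. The bonds flanking C10 appear as C3-C10 with a bond order of 1.15 and C10-C6 with a bond order of 1.15. The two bonds drawn double in the reactant appear as C4-C3 with a bond order of 1.67 and C8-C6 with a bond order of 1.65. The departing unit has O5-C9 with a bond order of 1.40.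

There remain the two bonds that break, which the saddle point holds as C2-C9 with a bond order of 0.66 and C10-O5 with a bond order of 0.45. Set against their full change, C2-C9 has made 28% of its change in bond order, and C10-O5 has made 51% of its change in bond order. C10-O5 is further along than C2-C9 at the transition state. The two breaking bonds have made 39% of their change in bond order on average at the transition state. The blind forecast that the transition state would be central does not hold: this is an early transition state.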